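Notes to self, reading the drawing: `Clc1ccccc1[N+:4](=[CH2:1])[CH-:10]/[CH:6]=[CH:3]\[CH3:8]>>Clc1ccccc1[N:4]([CH3:1])/[CH:10]=[CH:6]\[CH:3]=[CH2:8]`. N4 carries the ortho-chlorophenyl ring, the methylene C1 and C10; it formally holds the positive charge, with the negative charge drawn on C10. C8 is a methyl group on C3, and C3 is double-bonded to C6. As drawn, from left to right, this step is a [1,6] shift of hydrogen from a methyl group, cis to the dipole on the far carbon of the vinyl group, to the methylene end of a vinyl azomethine ylide, giving an N-methyl-1-aminodiene. H8-C1 forms and H8-C8 breaks. In the same step, as drawn, C8-C3 and C6-C10 rise to a double bond, while C3-C6 and N4-C1 drop to a single bond.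

A note on terms: by bond order is meant the Wiberg bond order in the IAO basis, by charge the IAO charge, at B3LYP-D3(BJ)/def2-SVP. Now the open points. How long are the two bonds to H8 at the saddle point? Has one of them come further than the other? Where does the saddle point lie between the two ends? Does H8 take charge with it as it moves?

The two end points give the scale: H8-C8 at 1.12 Å at the reactant end of the path and H8-C1 at 1.10 Å at the product end of the path. The saddle point, with a single imaginary frequency of 746i cm-1, has 1.58 Å for H8-C1 and 1.25 Å for H8-C8 at the transition state. In bond orders, the same structure has a bond order of 0.31 for H8-C1 and a bond order of 0.63 for H8-C8. Along the skeleton, the calculation has a bond order of 1.26 for C8-C3, a bond order of 1.39 for C6-C10 and a bond order of 1.50 for C3-C6. H8-C1 has made 29% of its change in bond order, and H8-C8 has made 30% of its change in bond order. H8-C8 and H8-C1 are about equally far along at the transition state. The transition state is early, and the path has a single stage. Charge on the moving atom comes out as H8 with a charge of 0.13 e at the reactant end of the path and H8 with a charge of 0.14 e at the transition state.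

How high is the climb, then? Unless something else is named, an energy here is an electronic energy at ωB97M-V/def2-TZVP on geometries from B3LYP-D3(BJ)/def2-SVP in the gas phase and a barrier is counted from the minimum at the reactant end of the path. The calculation gives a barrier of 5.6 kcal/mol at ωB97M-V/def2-TZVP//B3LYP-D3(BJ)/def2-SVP in the gas phase, in electronic energy, above the minimum at the reactant end of the path. Where does the step end? In the calculation it ends with a reaction energy of -28.4 kcal/mol at ωB97M-V/def2-TZVP//B3LYP-D3(BJ)/def2-SVP in the gas phase, in electronic energy, between the minima at the two ends of the path.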